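`[CH2:2]=[NH+:9][CH2-:3].CS[C:1]#[C:8]C`

One position changes in this series: the group on C1 of the alkyne. Four groups are tried there, methylthio, hydroxymethyl, methoxy and phenyl, and the other carbon of the triple bond, C8, carries a methyl group every time. As drawn, the four alkynes are `CC#CSC`, `CC#CCO`, `CC#COC` and `CC#Cc1ccccc1`. Each one meets the same small partner, `[CH2:2]=[NH+:9][CH2-:3]`, a chain of three atoms with a nitrogen in the middle. C2 and C3 are its two carbon ends, N9 sits between them, and the drawing puts a plus charge on N9 and a minus charge on C3.

Written out for the methylthio member, the whole reaction is `[CH2:2]=[NH+:9][CH2-:3].CS[C:1]#[C:8]C>>CS[C:1]1=[C:8](C)[CH2:2][NH:9][CH2:3]1`. Anyone who has sketched a ring closure can read this one off the page. C8 bonds to C2, C1 bonds to C3, and the atoms C1, C8, C2, N9 and C3 end up as one ring. Two bonds form, C2-C8 and C3-C1, and they are the same two in all four members. C2-N9 drops to a single bond, the triple bond C8-C1 ends as the double bond of the ring, and the drawing shows no bond breaking. The product, `CS[C:1]1=[C:8](C)[CH2:2][NH:9][CH2:3]1`, has a ring of five atoms with one nitrogen in it, and the charges drawn on the partner are gone. C2 and C3 each keep their two hydrogens, and N9 keeps its one. The group on C1 and the methyl group on C8 both end up on the double bond of the ring.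

The reacting atoms form a ring of five atoms at the transition state in every member. Ring size does not sort the four. What differs sits right on a reacting atom: each group is joined directly to C1, the carbon that takes on the new bond to C3.

The atom bonded to C1 gives a practical way to sort them into two pairs. In the methylthio member that atom is sulfur, and in the methoxy member it is oxygen, each carrying a methyl group. In the hydroxymethyl and phenyl members it is carbon. For hydroxymethyl, that carbon is a methylene group with the hydroxyl oxygen on it, one carbon removed from C1. For phenyl, it is a carbon of a benzene ring, and the triple bond is attached directly to that ring.

When I choose an alkyne for a ring closure like this, I have a few plain questions. How high is the climb with each group on C1? How much energy does the reaction give out in each case? Does one new bond come further at the transition state in some members? Does the charge on C1 shift from group to group?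

A word on the numbers before they start: the setting, unless another is named: electronic energy, ωB97M-V/def2-TZVP//B3LYP-D3(BJ)/def2-SVP, the gas phase, with a barrier measured from the separated molecules.

Start with the climb, one pair of groups at a time. As computed, the barrier in electronic energy above the separated molecules at ωB97M-V/def2-TZVP//B3LYP-D3(BJ)/def2-SVP in the gas phase for the hydroxymethyl member, 1.7 kcal/mol, is higher than that for the methylthio member, 0.1 kcal/mol. For the other two groups, the barrier in electronic energy above the separated molecules at ωB97M-V/def2-TZVP//B3LYP-D3(BJ)/def2-SVP in the gas phase for the methoxy member, 2.7 kcal/mol, and that for the phenyl member, 3.0 kcal/mol, are about the same. Across all four, the calculation spans a range of 2.9 kcal/mol between the lowest and the highest value of the barrier in electronic energy above the separated molecules at ωB97M-V/def2-TZVP//B3LYP-D3(BJ)/def2-SVP in the gas phase in the series.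

Now the reaction energies. In the calculation, in rising order of the reaction energy in electronic energy between the separate, relaxed molecules of the two sides at ωB97M-V/def2-TZVP//B3LYP-D3(BJ)/def2-SVP in the gas phase: the methoxy member, -94.0 kcal/mol; the methylthio member, -87.3 kcal/mol, and the hydroxymethyl member, -86.7 kcal/mol, about the same; the phenyl member, -85.0 kcal/mol.

Does the reaction energy go along with the barrier here?

Among the four members, in two of the three pairs that differ in both, the lower barrier in electronic energy above the separated molecules at ωB97M-V/def2-TZVP//B3LYP-D3(BJ)/def2-SVP in the gas phase goes with the lower reaction energy between the separate, relaxed molecules of the two sides, in the other one with the higher: the two do not go one way together; in one further pair the barrier differs though the reaction energy does not.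

Next comes the transition state itself. For this part, the bond orders are of Wiberg's kind, in the IAO basis and the charges are IAO charges, at B3LYP-D3(BJ)/def2-SVP. On the position along the path, the transition state is early in all four members.

How far has each new bond come, and is one ahead of the other? C2-C8 stands at 18% of its change in bond order at the transition state of the methylthio member, and C3-C1 stands at 15% of its change in bond order. At the transition state of the methylthio member, C2-C8 and C3-C1 are about equally far along. Turning to the hydroxymethyl group, C2-C8 stands at 19% of its change in bond order at the transition state of the hydroxymethyl member, and C3-C1 stands at 18% of its change in bond order. C2-C8 and C3-C1 are about equally far along at the transition state of the hydroxymethyl member. With oxygen on C1, C2-C8 stands at 15% of its change in bond order at the transition state of the methoxy member, and C3-C1 stands at 19% of its change in bond order. At the transition state of the methoxy member, C3-C1 and C2-C8 are about equally far along. For the remaining group, C2-C8 stands at 23% of its change in bond order at the transition state of the phenyl member, and C3-C1 stands at 17% of its change in bond order.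

The charges are the last thing on my list. What does the atom carrying the group look like at the transition state in each member? From the optimised structures, in rising order of the charge on C1 at the transition state: the methylthio member, -0.27 e; the hydroxymethyl member, -0.12 e, and the phenyl member, -0.10 e, about the same; the methoxy member, 0.08 e.

The same question carries over to the other carbon of the old triple bond. There the calculation finds C8 with a charge of -0.09 e at the transition state of the methylthio member and C8 with a charge of -0.08 e at the transition state of the hydroxymethyl member. Beside these stand C8 with a charge of -0.17 e at the transition state of the methoxy member and C8 with a charge of -0.06 e at the transition state of the phenyl member.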